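Start with what sits on the reacting atoms in `C[c:5]1[n:4][n:7][cH:3][n:8][n:1]1.CN(C)[CH:10]=[CH2:9]>>CN(C)[C@H:10]1[C@:5]2(C)[N:4]=[N:7][C@@H:3]([N:8]=[N:1]2)[CH2:9]1`: a methyl group on C5, one hydrogen on C3, a dimethylamino group on C10, and two hydrogens on C9. As drawn, from left to right, this step is a Diels-Alder reaction of an azine with an alkene.

The azine `C[c:5]1[n:4][n:7][cH:3][n:8][n:1]1` is a six-membered ring of two carbons and four nitrogens, drawn aromatic. The ring carbons C5 and C3 stand opposite each other, with a pair of nitrogens on each side: N4 and N7 on one, N1 and N8 on the other. C5 is bonded to N4 and N1, and C3 to N7 and N8. The alkene `[CH2:9]=[CH:10]N(C)C` is a two-carbon unit: C10 carries the amine nitrogen with its two methyl groups, and C9 is a methylene end. The two ends of the alkene differ, and so do the two ring carbons of the azine. The methyl-bearing C5 pairs with the amine-bearing C10, and the hydrogen-bearing C3 pairs with the methylene C9.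

Two bonds form: C5-C10 and C3-C9. C10-C9 drops to a single bond. In the ring, C5-N1, C5-N4, N8-C3 and N7-C3 each drop to a single bond, while N1-N8 and N4-N7 each rise to a double bond. No bond breaks. The product `CN(C)[C@@H:10]1[CH2:9][C@H:3]2[N:7]=[N:4][C@:5]1(C)[N:1]=[N:8]2` is a bridged bicyclic compound with C5 and C3 as its bridgeheads, tied by three two-atom bridges: the new saturated C10-C9 link and the two nitrogen-nitrogen double bonds. C5 now bears its methyl group, two nitrogens and C10; C3 bears its hydrogen, two nitrogens and C9; C10 keeps the dimethylamino group and one hydrogen.

Barriers from the separated molecules, in electronic energy, in the gas phase, on geometries optimised at B3LYP-D3(BJ)/def2-SVP. 14.0 kcal/mol at B3LYP/def2-SVP, 3.6 kcal/mol at B3LYP-D3(BJ)/def2-SVP: this step's barrier moves by -10.4 kcal/mol between the two. The 221 steps of its class computed alike show -10.9 kcal/mol in the median for that change, eight of ten between -12.2 kcal/mol and -9.5 kcal/mol: this step lies inside that span. What to allow for on a next step of this class computed alike: 1.4 kcal/mol around the barrier at B3LYP/def2-SVP with the class's median added, as in eight of ten or more of these steps. On this step itself 14.0 kcal/mol with the median added gives 3.1 kcal/mol, 0.5 kcal/mol from the 3.6 kcal/mol at B3LYP-D3(BJ)/def2-SVP: within that allowance.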